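The ring of atoms in which the bonds change has five members at the saddle point of this step: `Clc1cccc([N:4]=[N+:2]=[N-:6])c1.C[C:9](C=O)=[CH2:3]>>C[C@@:9]1(C=O)[N:4](c2cccc(Cl)c2)[N:2]=[N:6][CH2:3]1`. Three of the five are the nitrogens N4, N2 and N6 of `[N-:6]=[N+:2]=[N:4]c1cccc(Cl)c1`, and the other two are C9 and C3, the ends of the double bond in `[CH2:3]=[C:9](C)C=O`. N4 carries the chlorophenyl ring and N6 is the open end of the nitrogen chain. C9 carries the methyl group and the aldehyde group, and C3 is a methylene end. The step drawn here, read from left to right, is a 1,3-dipolar cycloaddition of an azide to an alkene.

Reading the drawing as someone who plans to make this ring, I see two bonds form: N4-C9 forms, and N6-C3 forms. C9-C3 drops to a single bond, and N4-N2 drops to a single bond. The saddle point has the s-trans shape, with the oxygen of the carbonyl group on the side of its bond to C9 away from the double bond C9-C3.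

That saddle point and the minima on both sides were optimised at B3LYP-D3(BJ)/def2-SVP. Each other level here is a single point on those geometries. A barrier always belongs to some level, so a chemist reading one wants to see the name beside it. How high is the barrier at the geometry's own level? What do the other levels give on the same structures? How far apart do those numbers lie?

Unless something else is named, an energy here is an electronic energy at B3LYP-D3(BJ)/def2-SVP in the gas phase and a barrier is counted from the separated molecules. For this step the calculation gives a 10.8 kcal/mol barrier in electronic energy above the separated molecules at B3LYP-D3(BJ)/def2-SVP in the gas phase. Next comes a 19.6 kcal/mol barrier in electronic energy above the separated molecules at B3LYP/def2-SVP//B3LYP-D3(BJ)/def2-SVP in the gas phase. A change of basis set alone brings a 9.0 kcal/mol barrier in electronic energy above the separated molecules at B3LYP-D3(BJ)/6-31G(d)//B3LYP-D3(BJ)/def2-SVP in the gas phase. Another functional with another basis set brings a 16.2 kcal/mol barrier in electronic energy above the separated molecules at M06-2X/6-311+G(d,p)//B3LYP-D3(BJ)/def2-SVP in the gas phase.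

And the whole step, from the separate starting materials to the product? The geometry's own level has a reaction energy of -22.9 kcal/mol in electronic energy between the separate, relaxed molecules of the two sides at B3LYP-D3(BJ)/def2-SVP in the gas phase. The next entry is a reaction energy of -14.2 kcal/mol in electronic energy between the separate, relaxed molecules of the two sides at B3LYP/def2-SVP//B3LYP-D3(BJ)/def2-SVP in the gas phase. With the change of basis set there stands a reaction energy of -24.5 kcal/mol in electronic energy between the separate, relaxed molecules of the two sides at B3LYP-D3(BJ)/6-31G(d)//B3LYP-D3(BJ)/def2-SVP in the gas phase. The remaining level gives a reaction energy of -27.0 kcal/mol in electronic energy between the separate, relaxed molecules of the two sides at M06-2X/6-311+G(d,p)//B3LYP-D3(BJ)/def2-SVP in the gas phase.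

Now back to the barrier, and to how far each level lies from the geometry's own. From B3LYP-D3(BJ)/def2-SVP to B3LYP/def2-SVP//B3LYP-D3(BJ)/def2-SVP the barrier, counted from the separated molecules, rises by 8.8 kcal/mol; both barriers are in electronic energy in the gas phase. Taking the change of basis set next, from B3LYP-D3(BJ)/def2-SVP to B3LYP-D3(BJ)/6-31G(d)//B3LYP-D3(BJ)/def2-SVP the barrier, counted from the separated molecules, falls by 1.8 kcal/mol; both barriers are in electronic energy in the gas phase. For the remaining level, from B3LYP-D3(BJ)/def2-SVP to M06-2X/6-311+G(d,p)//B3LYP-D3(BJ)/def2-SVP the barrier, counted from the separated molecules, rises by 5.4 kcal/mol; both barriers are in electronic energy in the gas phase.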